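Phenyl member: `O=C[C@]1(c2ccccc2)C[C@H:7]2[CH:8]=[CH:4][C@@H:5]1[C:2](=O)[O:6]2>>O=[C:2]=[O:6].O=C[C@]1(c2ccccc2)C[CH:7]=[CH:8][CH:4]=[CH:5]1`
Bromo member: `O=C[C@]1(Br)C[C@H:7]2[CH:8]=[CH:4][C@@H:5]1[C:2](=O)[O:6]2>>O=[C:2]=[O:6].O=C[C@]1(Br)C[CH:7]=[CH:8][CH:4]=[CH:5]1`

The pair shown is made of two reactions of a single class: each time, from left to right as drawn, a retro-Diels-Alder loss of carbon dioxide from the bicyclic adduct of a 2-pyrone and an alkene.

Single change between the two structures: the phenyl member has a phenyl group on the ring carbon that also holds the formyl group, and the bromo member has a bromine atom on that carbon. Left-hand side, each time: one bicyclic adduct, with bridgehead carbons C5 and C7 joined by three bridges. One bridge is the alkene unit C4 and C8. One is the ester unit C2 and O6, with C2 also carrying a carbonyl oxygen. The third is the carbon with the changed group plus a methylene. Right-hand side, each time: carbon dioxide, which holds C2 and O6, and a separate six-membered carbon ring with two double bonds. The ring holds C4, C5, C7 and C8.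

Bond changes, same for both members: C5-C2 breaks and C7-O6 breaks. C5-C4 rises to a double bond, C8-C7 rises to a double bond, and O6-C2 rises to a double bond. C4-C8 drops to a single bond.

Position of the changed group: on the left it stands on a carbon bonded directly to C5, next to an atom whose bonds change, and the methylene lies between that carbon and C7. On the right it stands on the same carbon, still next to C5, which is now part of the C5-C4 double bond, and the methylene still separates it from C7.

Reactants and products keep their gas-phase structures, and the solvent model is applied to these in a single-point calculation; reaction energies are ranked with their signs, the more negative being the lower, and not ranked at 1.0 kcal/mol or less apart; both reaction energies are defined alike: the difference between the separate, relaxed molecules of the two sides, with the left-hand side subtracted; the reaction energies compared are electronic ones, from the single level B3LYP-D3(BJ)/def2-SVP.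

In the gas phase the phenyl member shows a reaction energy of -4.8 kcal/mol, the bromo member one of -8.8 kcal/mol: the bromo member is lower in reaction energy by 4.0 kcal/mol.

The phenyl member has a reaction energy of -2.9 kcal/mol in a conductor-like polarizable continuum model of toluene, the bromo member one of -7.7 kcal/mol: the bromo member is lower in reaction energy by 4.8 kcal/mol.

The bromo member's reaction energy less the phenyl member's equals the energy of an exchange on paper, in which the bromo member's reaction runs forwards and the phenyl member's backwards.

Between the gas phase and the conductor-like model of toluene the shifts in reaction energy are +1.9 kcal/mol for the phenyl member, +1.1 kcal/mol for the bromo member; that takes the difference from -4.0 kcal/mol to -4.8 kcal/mol: a change of 0.8 kcal/mol.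

From 109 reactions of this class 107 pairs were formed and counted: a reaction energy shifts by 1.9 kcal/mol in the median, a difference by 0.3 kcal/mol (sizes only); eight in ten differences change by 0.5 kcal/mol at most; a lower member can be named in the gas phase in 50 pairs: in the conductor-like model of toluene the same member is lower in 45, the other in none, and the call is too close in 5; this pair was itself counted for the class.

If a pair is a new one of this class, the difference in the conductor-like model of toluene can be put equal to the one in the gas phase, a rule that is off by 0.5 kcal/mol or less eight times out of ten; in 45 of the 50 ranked pairs the lower member stays the same; for a single reaction energy the median shift is 1.9 kcal/mol: at least twice a difference's 0.3 kcal/mol; the counts compare one setting with the other and give no verdict on the continuum model.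

This pair's own difference changes by 0.8 kcal/mol between the two settings, outside the rule's 0.5 kcal/mol; the ranking is the same both times: the bromo member lies lower in the gas phase and in the conductor-like model of toluene.

How often such an estimate holds was counted on some computed cases of the class; for further cases it may hold less often.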